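`FC(F)(F)[C:5]#[N+:4][O-:6].CN(c1ccccc1)[C:3]#[N:1]`

Both reactions start from one and the same molecule, `FC(F)(F)[C:5]#[N+:4][O-:6]`, in which C5 carries the trifluoromethyl group and is triply bonded to N4, with O6 on N4. Both also bring a cyano group, C3 triply bonded to N1, on an amino nitrogen that carries a methyl group. The reaction of the phenyl member, as drawn, is `FC(F)(F)[C:5]#[N+:4][O-:6].CN(c1ccccc1)[C:3]#[N:1]>>CN(c1ccccc1)[c:3]1[o:6][n:4][c:5](C(F)(F)F)[n:1]1`. In both reactions C5-N1 and O6-C3 are the two new bonds. The product in each case holds a five-membered ring that runs from C3 to O6, N4, C5, N1 and back to C3.

What has been changed? The phenyl member uses `CN(c1ccccc1)[C:3]#[N:1]`, the ethyl member `CCN(C)[C:3]#[N:1]`. The one difference is the phenyl or ethyl group on the amino nitrogen. That nitrogen is bonded to C3, the atom at which O6-C3 forms. The varied group therefore stands one atom away from C3, on a nitrogen that is itself neither given a new bond nor robbed of one.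

This leaves three questions. What does the change do to the barrier? What does it do at O6-C3, next to the change, and at C5-N1, across the ring? Where does each reaction end?

The barrier comes first. Barriers are counted from the separated molecules; unless something else is named they are given in electronic energy, in the gas phase, at ωB97M-V/def2-TZVP//B3LYP-D3(BJ)/def2-SVP. In the calculation, from the ethyl member to the phenyl member the barrier in electronic energy above the separated molecules at ωB97M-V/def2-TZVP//B3LYP-D3(BJ)/def2-SVP in the gas phase goes up by 1.3 kcal/mol, from 10.9 kcal/mol to 12.2 kcal/mol.

Next come the two transition states, each with the reacting atoms in a ring of five atoms. The bond orders are of Wiberg's kind, in the IAO basis, at B3LYP-D3(BJ)/def2-SVP. The bond to ask about now is O6-C3, at the atom next to the change. Then comes C5-N1, at C5 across the ring. How far has each come in the phenyl member and in the ethyl member? The two members are about the same in the mean share of their change in bond order that the two forming bonds have made, the share of its change in bond order that C5-N1 has made, the share of its change in bond order that O6-C3 has made and the synchronicity, all at the transition state. And where on the path does the transition state lie? Here the transition state is early in both members.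

Where does each reaction end? The phenyl member arrives at `CN(c1ccccc1)c1nc(C(F)(F)F)no1`, the ethyl member at `CCN(C)c1nc(C(F)(F)F)no1`. Set side by side, the reaction energy in electronic energy between the separate, relaxed molecules of the two sides at ωB97M-V/def2-TZVP//B3LYP-D3(BJ)/def2-SVP in the gas phase for the ethyl member, -74.4 kcal/mol, is lower than that for the phenyl member, -69.8 kcal/mol.

One more energy belongs to each transition state, from the method that made the geometry. There, the barrier in electronic energy above the separated molecules at B3LYP-D3(BJ)/def2-SVP in the gas phase for the phenyl member, 8.1 kcal/mol, is higher than that for the ethyl member, 6.7 kcal/mol.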